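`CC(=O)[C:9]#[N+:7][O-:5].c1ccc([C:2]#[CH:4])nc1`

The ring of atoms in which the bonds change has five members at the saddle point, C9, N7, O5, C2 and C4, and they come from the two molecules of this reaction: `CC(=O)[C:9]#[N+:7][O-:5].c1ccc([C:2]#[CH:4])nc1>>CC(=O)[c:9]1[n:7][o:5][c:2](-c2ccccn2)[cH:4]1`.

As drawn, from left to right, this step is a 1,3-dipolar cycloaddition of a nitrile oxide to an alkyne.

The nitrile oxide `CC(=O)[C:9]#[N+:7][O-:5]` holds a chain of three atoms, C9, N7 and O5. C9 is joined to N7 by a triple bond and N7 to O5 by a single bond; N7 carries the formal positive charge and O5 the formal negative charge. Beyond this chain, C9 bears an acetyl group, whose carbonyl carbon is bonded directly to C9 and carries a methyl group.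

The alkyne `[CH:4]#[C:2]c1ccccn1` is a terminal one. Its atoms C2 and C4 are joined by a triple bond. C4 bears the hydrogen of the alkyne, and C2 bears a pyridine ring, attached through the ring carbon next to the ring nitrogen. The step as drawn changes no bond of the pyridine ring or of the acetyl group.

Two bonds form, and each links one molecule to the other. C9-C4 forms between the acetyl-bearing carbon of the nitrile oxide and the hydrogen-bearing end of the alkyne. O5-C2 forms between the oxygen of the nitrile oxide and the pyridine-bearing carbon of the alkyne. C9-N7 drops from a triple bond to a double bond as drawn, and C4-C2 drops from a triple bond to a double bond as drawn.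

The product `CC(=O)[c:9]1[cH:4][c:2](-c2ccccn2)[o:5][n:7]1` is a neutral molecule with a new five-membered ring of three carbons, one nitrogen and one oxygen. The formal charges on N7 and O5 are gone; C9 now bears the acetyl group as a ring atom, C2 the pyridine ring, and C4 its hydrogen.

Counted from the separated molecules; in this class two molecules meet at the saddle point; all at B3LYP-D3(BJ)/def2-SVP, geometries and harmonic frequencies too, as ideal gases at 298.15 K and 1 atm each. A Gibbs free energy of activation adds to the electronic barrier the changes in zero-point energy, thermal enthalpy and, times minus the temperature, entropy. The barrier goes from 4.2 kcal/mol in electronic energy to 16.2 kcal/mol in free energy: by +12.0 kcal/mol. The entropy term alone comes to +11.8 kcal/mol: at the saddle point two molecules move as one unit, and free motion has turned into vibration. Over 118 counted reactions of the class: a median of +13.4 kcal/mol, +11.8 kcal/mol to +15.2 kcal/mol for four in five; here it lies inside that range. Among these reactions a correction of +13.4 kcal/mol brought the electronic barrier to the one in free energy, within a margin of 1.8 kcal/mol, in at least four cases in five. This reaction's own sum, 17.6 kcal/mol, misses the computed 16.2 kcal/mol by 1.4 kcal/mol: inside the margin.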